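The ring of atoms in which the bonds change is built from the two molecules of this reaction: `C/[N:3]=[N+:1](\C)[N-:9]C(=O)C(F)(F)F.C[C:6]([N+](=O)[O-])=[CH2:7]>>C[N:3]1[N:1](C)[N:9](C(=O)C(F)(F)F)[C@@:6](C)([N+](=O)[O-])[CH2:7]1`. The step drawn here, read from left to right, is a 1,3-dipolar cycloaddition of an azimine to an alkene. The azimine `C/[N:3]=[N+:1](\C)[N-:9]C(=O)C(F)(F)F` contributes a chain of three nitrogen atoms. Its end atom N3 carries a methyl group and is drawn with a double bond to the central atom N1, which carries a second methyl group and the formal positive charge. The other end atom, N9, is joined to N1 by a single bond, carries the formal negative charge and bears a trifluoroacetyl group. The alkene `C[C:6]([N+](=O)[O-])=[CH2:7]` contributes C6 and C7, joined by a double bond: C6 bears a methyl group and a nitro group, and C7 is a methylene end. At the saddle point, N3, N1, N9, C6 and C7 form a ring of five atoms, and the transition state is exo, with the nitro group as the reference group. Two bonds form between the molecules: N3-C7 joins one end of the nitrogen chain to the methylene end, and N9-C6 joins the other end to the alkene carbon that bears the nitro group. N3-N1 drops to a single bond, and C7-C6 drops to a single bond. The product `C[N:3]1[CH2:7][C@:6](C)([N+](=O)[O-])[N:9](C(=O)C(F)(F)F)[N:1]1C` has a new ring of three nitrogens and two carbons, with no formal charge on N1 or N9. In it, N3 bears C7 through a single bond, N9 bears C6, and C6 is a stereocentre with the configuration as drawn.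

In this class two molecules meet at the saddle point; its barriers here are measured from the separated molecules, at B3LYP-D3(BJ)/def2-SVP, on that level's own geometries and harmonic frequencies, each gas ideal at 1 atm, 298.15 K. To the electronic barrier are added the changes in zero-point energy and thermal enthalpy and the entropy term, which is minus the temperature times the change in entropy. This step has an electronic barrier of 7.0 kcal/mol; in free energy it stands at 22.6 kcal/mol: a correction of +15.6 kcal/mol. At the saddle point the two partners travel and tumble as one body; the free motion that is lost shows in the entropy term, +15.0 kcal/mol by itself. Counted over 198 of the class's steps, the correction has a median of +15.4 kcal/mol; the middle four fifths reach from +14.1 kcal/mol to +16.4 kcal/mol; the step told here lies inside that range. A margin of 1.3 kcal/mol around the electronic barrier plus 15.4 kcal/mol took in at least four in five of these steps: keep it for a further step. Here: 7.0 kcal/mol plus 15.4 kcal/mol makes 22.4 kcal/mol, against 22.6 kcal/mol computed: 0.2 kcal/mol apart, inside the margin. B3LYP-D3(BJ)/def2-SVP puts this step's electronic barrier too low: on the same geometries ωB97M-V/def2-TZVP gives 14.7 kcal/mol.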